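Exam question: follow the step `FC(F)[C:5]#[N+:8][CH-:3][C:2](C1CC1)=[O:1]>>FC(F)[c:5]1[o:1][c:2](C2CC2)[cH:3][n:8]1` from the reactant end of its path to the product end, and say where its transition state lies and how high its barrier is.

The step drawn here, read from left to right, is a ring closure of a C-acyl nitrile ylide to an oxazole.

The answer begins at the reactant end of the path, with `FC(F)[C:5]#[N+:8][CH-:3][C:2](C1CC1)=[O:1]`. C5 carries the difluoromethyl group and is joined to N8 by a triple bond. N8 bears a formal positive charge and is joined to C3. C3 carries one hydrogen and a formal negative charge, and it is joined to C2. C2 carries the cyclopropyl group and is joined to O1 by a double bond. The five atoms O1, C2, C3, N8 and C5 thus form an open chain, with O1 and C5 at its two ends.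

The right-hand side of the drawing, `FC(F)[c:5]1[n:8][cH:3][c:2](C2CC2)[o:1]1`, has a five-membered ring and carries no formal charges. In that ring O1 is bonded to both C5 and C2, C2 is double-bonded to C3, and C5 is double-bonded to N8. One bond forms as drawn, C5-O1, and that new bond closes the ring. No bond breaks as drawn. C2-O1 drops to a single bond. C3-C2 rises to a double bond. C5-N8 drops to a double bond.

For the path itself, here the level is B3LYP-D3(BJ)/def2-SVP in the gas phase, energies are told in electronic energy and a barrier is measured from the minimum at the reactant end of the path, save where something else is named. By bond order is meant the Wiberg bond order in the IAO basis. Along the path the bonds change in one stage.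

Where does the transition state lie? The transition state lies at 25% of the stretch of the path in which the bonds change.

How high is the barrier to it? The climb comes out as a 3.0 kcal/mol barrier at B3LYP-D3(BJ)/def2-SVP in the gas phase, in electronic energy, above the minimum at the reactant end of the path, beside a 2.7 kcal/mol barrier at ωB97M-V/def2-TZVP//B3LYP-D3(BJ)/def2-SVP in the gas phase, in electronic energy, above the minimum at the reactant end of the path.

How far has the forming bond C5-O1 come at the transition state? At the transition state the forming bond stands at 14% of its change in bond order; under 40% counts as early and over 60% as late, so it is early; the per cent of the stretch measures something else, the place on the way.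

Next come C5 and O1, the two atoms of the new bond. In the calculation, at 50% of the stretch of the path in which the bonds change, the electronic energy at B3LYP-D3(BJ)/def2-SVP in the gas phase is 1.0 kcal/mol above the minimum at the reactant end of the path, with C5-O1 at 2.07 Å (bond order 0.41).

Where along the stretch is C5-O1 half changed? C5-O1 is half changed at 63% of the stretch of the path in which the bonds change.

Then C5-O1 once more. On the computed path, at 97% of the stretch of the path in which the bonds change, the electronic energy at B3LYP-D3(BJ)/def2-SVP in the gas phase is 25.4 kcal/mol below the minimum at the reactant end of the path, with C5-O1 at 1.45 Å (bond order 1.00).

At 97% of that stretch the path is not yet at its end: the energy there lies 12.6 kcal/mol above the minimum at the product end of the path. The calculation gives a -38.0 kcal/mol reaction energy at B3LYP-D3(BJ)/def2-SVP in the gas phase, in electronic energy, between the minima at the two ends of the path. This step's reaction energy is better taken from ωB97M-V/def2-TZVP, which on the same geometries gives -45.2 kcal/mol.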